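The bonds to be made in `[N-:3]=[N+:2]=[O:8].CCC(=O)[C:4](C)=[CH2:6]>>CCC(=O)[C@:4]1(C)[O:8][N:2]=[N:3][CH2:6]1` are two, and nothing has to break outright: O8-C4 forms and N3-C6 forms, while O8-N2 drops to a single bond and C4-C6 drops to a single bond. The step drawn here, read from left to right, is a 1,3-dipolar cycloaddition of nitrous oxide to an alkene. Nitrous oxide, `[N-:3]=[N+:2]=[O:8]`, is a chain of three atoms: N2 stands in the middle and carries the positive formal charge, N3 is the terminal nitrogen and carries the negative one, and O8 is the other end of the chain. The alkene, `CCC(=O)[C:4](C)=[CH2:6]`, is a ketone whose carbon-carbon double bond joins C4 to C6. C6 is a methylene end with two hydrogens. C4 carries a methyl group and the propanoyl group, whose carbonyl carbon is bonded directly to C4. Of the two chain ends, O8 bonds to the substituted carbon C4 and N3 to the methylene carbon C6. At the saddle point the reacting atoms form a ring of five atoms, and the carbonyl group on C4 is s-cis, with its oxygen on the same side of its bond to C4 as the double bond C4-C6. New in the product, `CCC(=O)[C@:4]1(C)[O:8][N:2]=[N:3][CH2:6]1`, is a five-membered ring; it carries no formal charges, and C4 is now a stereocentre bearing oxygen. Both barriers count from the separated molecules, at B3LYP-D3(BJ)/def2-SVP, with geometries and harmonic frequencies of that level, as ideal gases at 298.15 K and 1 atm each; in this class two molecules meet at the saddle point. Three terms lead from the electronic barrier to the free energy of activation: zero-point energy, thermal enthalpy, and minus the temperature times the entropy, each as a change. This step has an electronic barrier of 22.4 kcal/mol; in free energy it stands at 34.3 kcal/mol: a correction of +11.9 kcal/mol. Taken alone the entropy term amounts to +11.8 kcal/mol; joining two freely moving molecules into one unit at the saddle point trades translation and rotation for vibration. With 284 of the class's steps counted the median correction is +12.1 kcal/mol; four in five range from +11.7 kcal/mol to +12.7 kcal/mol; the step told here lies inside that range. Expect a further step's barrier in free energy to be its electronic barrier plus 12.1 kcal/mol, with a margin of 0.6 kcal/mol, as in at least four of five counted steps of the class. The rule's answer for this step is 34.5 kcal/mol, the calculated barrier 34.3 kcal/mol; they part by 0.2 kcal/mol: inside the margin.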